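Start with the drawing: `c1ccc([N-:7][N+:9]#[CH:4])cc1.C[C:6]#[C:2]c1ccoc1>>C[c:6]1[n:7](-c2ccccc2)[n:9][cH:4][c:2]1-c1ccoc1`. The partner `[CH:4]#[N+:9][N-:7]c1ccccc1` has a chain of three atoms that matter here, C4, N9 and N7, with the formal plus on N9 and the formal minus on N7. A phenyl group sits on N7 and a bare hydrogen sits on C4. The other partner, `C[C:6]#[C:2]c1ccoc1`, is an alkyne: C2 carries the furan ring and C6 carries the methyl group. Two bonds form, C4-C2 and N7-C6, and the ring that closes is made of C4, N9, N7, C6 and C2.

The chloro member swaps the hydrogen on C4 for chlorine, giving `ClC#[N+][N-]c1ccccc1`, and the alkyne stays as it is. The change therefore sits directly on an atom that gains a bond.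

What can the structures alone say about the barrier? The forecaster thought chlorine would pull electron density from the dipole and lower its frontier orbitals. It reasoned that this pull should help the dipole meet the alkyne. It also reasoned that the lone pairs of chlorine would stabilise the starting dipole, and that this would raise the barrier. Some repulsion between chlorine and the furan ring was expected too. The forecaster judged that these two effects would outweigh the inductive pull. It expected the hydrogen member to have the lower barrier, with the substituent effects partly cancelling.

The setting, unless another is named: electronic energy, ωB97M-V/def2-TZVP//B3LYP-D3(BJ)/def2-SVP, the gas phase; a barrier is measured from the separated molecules. On the direction of the effect, the blind forecast that the hydrogen member would have the lower barrier does not hold: the barrier in electronic energy above the separated molecules at ωB97M-V/def2-TZVP//B3LYP-D3(BJ)/def2-SVP in the gas phase for the chloro member, 6.4 kcal/mol, is lower than that for the hydrogen member, 10.4 kcal/mol. The blind forecast of 1.5 kcal/mol for the gap by which the hydrogen member would lie below the other, both barriers taken in electronic energy above the separated molecules at ωB97M-V/def2-TZVP//B3LYP-D3(BJ)/def2-SVP in the gas phase, came out 5.5 kcal/mol too large. Between the two members, the barrier in electronic energy above the separated molecules at ωB97M-V/def2-TZVP//B3LYP-D3(BJ)/def2-SVP in the gas phase of the chloro member lies 4.0 kcal/mol below that of the hydrogen member.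

Now to the two saddle points. By bond order is meant the Wiberg bond order in the IAO basis, at B3LYP-D3(BJ)/def2-SVP. The changed group stands on C4. The bond to ask about is therefore C4-C2, and then N7-C6, the one at the far end of the chain. The two members are about the same in the mean share of their change in bond order that the two forming bonds have made, the share of its change in bond order that C4-C2 has made, the share of its change in bond order that N7-C6 has made and the synchronicity, all at the transition state. For the chloro member on its own, at the transition state of the chloro member, C4-C2 and N7-C6 are about equally far along. Along the path as a whole, the transition state is early in both members.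

Next, where the step ends. The products are `C[c:6]1[c:2](-c2ccoc2)[cH:4][n:9][n:7]1-c1ccccc1` and `C[c:6]1[c:2](-c2ccoc2)[c:4](Cl)[n:9][n:7]1-c1ccccc1`, each with the phenyl group on N7, the methyl group on C6 and the furan ring on C2. Comparing the two ends, the reaction energy in electronic energy between the separate, relaxed molecules of the two sides at ωB97M-V/def2-TZVP//B3LYP-D3(BJ)/def2-SVP in the gas phase for the hydrogen member, -107.3 kcal/mol, is higher than that for the chloro member, -114.4 kcal/mol.

One more pair to keep beside the main barriers, from the method that supplied the geometries: the barrier in electronic energy above the separated molecules at B3LYP-D3(BJ)/def2-SVP in the gas phase for the hydrogen member, 7.4 kcal/mol, is higher than that for the chloro member, 2.6 kcal/mol.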